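`CC(C)(C)[N+:3]([B-:2](Cl)(Cl)[CH2:9][CH:8]=[CH2:7])=[CH2:1]`

The ring to watch holds six atoms at the saddle point, C1, N3, B2, C9, C8 and C7, and the step that runs through them is drawn as `CC(C)(C)[N+:3]([B-:2](Cl)(Cl)[CH2:9][CH:8]=[CH2:7])=[CH2:1]>>CC(C)(C)[N:3]([B:2](Cl)Cl)[CH2:1][CH2:7][CH:8]=[CH2:9]`. As drawn, from left to right, this step is a transfer of the allyl group from boron to the imine carbon within the adduct of an allylborane with an imine, over a ring of six, giving an aminoborane.

Start with the left side. N3 is double-bonded to C1 and also carries the tert-butyl group. B2 carries two chlorines and is bonded to N3 and to C9, and the allyl chain runs from C9 through C8 to C7, with the double bond between C8 and C7. N3 has a formal plus charge and B2 a formal minus charge. On the right side, both charges are gone.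

Comparing the two drawings, C7-C1 forms and C9-B2 breaks. C8-C9 rises to a double bond, C7-C8 drops to a single bond, and N3-C1 drops to a single bond too. The chain ends up on C1 with its double bond at the other end, and B2 stays on N3 with its two chlorines.

The saddle point, a boat, and the minima on both sides were optimised at B3LYP-D3(BJ)/def2-SVP. Every other level here is a single point on those optimised structures.

I want a barrier from this, and each barrier here belongs to a level. How high is the saddle point? How much energy does the step give back? How far do those numbers differ from one level to the next?

Unless something else is named, an energy here is an electronic energy at B3LYP-D3(BJ)/def2-SVP in the gas phase and a barrier is counted from the reactant at its lowest located minimum. For the step as drawn, the calculation gives a barrier that comes to 16.1 kcal/mol in electronic energy above the reactant at its lowest located minimum at B3LYP-D3(BJ)/def2-SVP in the gas phase. The far side of the saddle point brings a reaction energy that comes to -19.5 kcal/mol in electronic energy between the reactant and the product, each at its lowest located minimum at B3LYP-D3(BJ)/def2-SVP in the gas phase.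

The next level changes the basis set alone. Here the calculation has a barrier that comes to 18.0 kcal/mol in electronic energy above the reactant at its lowest located minimum at B3LYP-D3(BJ)/def2-TZVP//B3LYP-D3(BJ)/def2-SVP in the gas phase. Beside it stands a reaction energy that comes to -17.7 kcal/mol in electronic energy between the reactant and the product, each at its lowest located minimum at B3LYP-D3(BJ)/def2-TZVP//B3LYP-D3(BJ)/def2-SVP in the gas phase. In electronic energy in the gas phase, the change from B3LYP-D3(BJ)/def2-SVP to B3LYP-D3(BJ)/def2-TZVP//B3LYP-D3(BJ)/def2-SVP raises the barrier, counted from the reactant at its lowest located minimum, by 1.9 kcal/mol.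

The last level keeps that basis set and changes the functional. It yields a barrier that comes to 20.2 kcal/mol in electronic energy above the reactant at its lowest located minimum at ωB97X-D/def2-TZVP//B3LYP-D3(BJ)/def2-SVP in the gas phase. The product side comes out as a reaction energy that comes to -20.5 kcal/mol in electronic energy between the reactant and the product, each at its lowest located minimum at ωB97X-D/def2-TZVP//B3LYP-D3(BJ)/def2-SVP in the gas phase. In electronic energy in the gas phase, the change from B3LYP-D3(BJ)/def2-SVP to ωB97X-D/def2-TZVP//B3LYP-D3(BJ)/def2-SVP raises the barrier, counted from the reactant at its lowest located minimum, by 4.1 kcal/mol.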